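The phenyl member: `c1ccc([CH:3]=[N+:6]=[N-:5])cc1.FC(F)[C:2]#[CH:9]>>FC(F)[C:2]1=[CH:9][C@@H:3](c2ccccc2)[N:6]=[N:5]1`. The hydrogen member: `[CH2:3]=[N+:6]=[N-:5].FC(F)[C:2]#[CH:9]>>FC(F)[C:2]1=[CH:9][CH2:3][N:6]=[N:5]1`.

Taken from left to right as drawn, the one reaction is a 1,3-dipolar cycloaddition of a diazo compound to an alkyne and so is the other.

Same in both: the alkyne partner, `FC(F)[C:2]#[CH:9]`, with a difluoromethyl group on C2 and a hydrogen on C9, and a diazo chain running C3, N6, N5 in the other partner. The phenyl member starts from `c1ccc([CH:3]=[N+:6]=[N-:5])cc1`, where C3 carries a phenyl group and one hydrogen; the hydrogen member starts from `[CH2:3]=[N+:6]=[N-:5]`, where C3 carries two hydrogens. On the right-hand side each reaction has one molecule, with a five-membered ring of C2, C9, C3, N6 and N5: `FC(F)[C:2]1=[CH:9][C@@H:3](c2ccccc2)[N:6]=[N:5]1` for the phenyl member, `FC(F)[C:2]1=[CH:9][CH2:3][N:6]=[N:5]1` for the hydrogen member. Two bonds are new on the right: C3-C9 and N5-C2. C9-C2, a triple bond on the left, drops to a double bond in the ring. C3-N6 drops to a single bond. No pair of atoms loses its bond altogether, and the formal charges drawn on N6 and N5 are gone. The one group that changes is the substituent on C3: a phenyl group in one member, a hydrogen in the other. It sits directly on C3 on both sides, on an atom whose bonds change: on the left on the diazo carbon, on the right on the ring carbon between C9 and N6.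

A reaction energy is, for both members, the difference between the separate, relaxed molecules of the two sides, left-hand side subtracted from right-hand side; structures are not part of the comparison: reactants and products are those optimised at B3LYP-D3(BJ)/def2-SVP for both levels; gas phase and electronic energy are common to the four reaction energies; a difference of 1.0 kcal/mol or less is too close to call; above that, the lower reaction energy is the more negative or less positive one.

Taken at B3LYP/def2-SVP, the reaction energy is -46.4 kcal/mol in the phenyl member's case and -54.3 kcal/mol in the hydrogen member's; the hydrogen member's reaction energy is the lower of the two, by 7.9 kcal/mol.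

At B3LYP-D3(BJ)/def2-SVP the reaction energy of the phenyl member is -52.5 kcal/mol and that of the hydrogen member -58.6 kcal/mol: a difference of 6.1 kcal/mol, and the hydrogen member lies lower.

The difference, the hydrogen member's reaction energy less the phenyl member's, is what a formal exchange would cost or give: the hydrogen member's reaction forwards together with the phenyl member's backwards.

Between B3LYP/def2-SVP and B3LYP-D3(BJ)/def2-SVP the shifts in reaction energy are -6.1 kcal/mol for the phenyl member, -4.3 kcal/mol for the hydrogen member: the difference goes from -7.9 kcal/mol to -6.1 kcal/mol, a change of 1.8 kcal/mol.

Within the class (329 counted pairs from 315 reactions), one reaction energy shifts by 6.8 kcal/mol and a pair's difference by 0.7 kcal/mol (median sizes); in eight pairs out of ten the difference changes by 1.7 kcal/mol at most; a lower member can be named at B3LYP/def2-SVP in 241 pairs: at B3LYP-D3(BJ)/def2-SVP the same member is lower in 218, the other in 5, and the call is too close in 18; this pair was itself counted.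

If the pair is a new one of this class, estimate the difference at B3LYP-D3(BJ)/def2-SVP by the one at B3LYP/def2-SVP; eight times out of ten the two lie within 1.7 kcal/mol; the ranking is kept in 218 of 241 ranked pairs; for a single reaction energy the median shift is 6.8 kcal/mol, two times the difference's 0.7 kcal/mol or more; agreement between the two settings is counted; the accuracy of either level is a separate matter.

The rule, applied to this pair, misses by 1.8 kcal/mol, outside the 1.7 kcal/mol allowed; at B3LYP/def2-SVP as at B3LYP-D3(BJ)/def2-SVP, the lower reaction energy belongs to the hydrogen member.

How often such an estimate holds was counted on some computed cases of the class; for further cases it may hold less often.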